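`COC[CH-:7][S@+:4](C)[C:5](C)(C)[CH3:6]>>COC[CH2:7][S:4]C.C[C:5](C)=[CH2:6]`

`COC(=O)C[CH-:7][S@@+:4](C)[C:5](C)(C)[CH3:6]>>COC(=O)C[CH2:7][S:4]C.C[C:5](C)=[CH2:6]`

Each of the two reactions drawn here, read from left to right, is an alpha',beta elimination of a free sulfonium ylide over five centres, the ylide carbon taking the beta hydrogen, giving an alkene and a sulfide.

One group separates the two structures: the group on C7. In the methoxymethyl member, a methylene on C7 is joined to the oxygen of a methoxy group. In the (methoxycarbonyl)methyl member, a methylene on C7 is joined to the carbonyl carbon of a methyl ester. The rest of each molecule is drawn alike. C7 is the ylide carbon, with the formal negative charge, and it bears one hydrogen, the changed group and S4. S4 has the formal positive charge and is bonded to three carbons: C7, a methyl group and C5, the central carbon of a tert-butyl group. C6 is one of the three methyl carbons on C5, and H6 is one of the hydrogens on C6. In both members, H6-C7 forms, H6-C6 breaks, C5-S4 breaks and C6-C5 rises to a double bond. The changed group stands directly on C7, an atom that gains a bond. C7 ends as a methylene still bonded to S4, and S4 keeps its methyl group. Each member gives isobutene and a neutral methyl sulfide carrying the changed group on C7.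

One set of geometries, from B3LYP-D3(BJ)/def2-SVP, serves both levels; the numbers compared are electronic energies in the gas phase; both members' barriers are counted from the reactant at its lowest located minimum; which barrier is the lower is said only for gaps over 1.0 kcal/mol.

The barriers at B3LYP-D3(BJ)/def2-SVP are 13.8 kcal/mol for the methoxymethyl member and 10.5 kcal/mol for the (methoxycarbonyl)methyl member; the gap is 3.3 kcal/mol, and the lower barrier is the (methoxycarbonyl)methyl member's.

For the methoxymethyl member the barrier at ωB97M-V/def2-TZVP is 23.2 kcal/mol, for the (methoxycarbonyl)methyl member it is 20.8 kcal/mol; the (methoxycarbonyl)methyl member's is the lower by 2.4 kcal/mol.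

Between B3LYP-D3(BJ)/def2-SVP and ωB97M-V/def2-TZVP the two barriers move by +9.4 kcal/mol (the methoxymethyl member) and +10.3 kcal/mol (the (methoxycarbonyl)methyl member); the gap, the (methoxycarbonyl)methyl member's barrier less the methoxymethyl member's, goes from -3.3 kcal/mol to -2.4 kcal/mol: a move of 0.9 kcal/mol.

Taking the counted pairs of the class together, 40 pairs of 33 reactions, barriers move by 9.7 kcal/mol in the median, gaps by 0.8 kcal/mol, each taken without its sign; in eight of ten pairs the gap moves by 1.2 kcal/mol at most; where the gap is called at B3LYP-D3(BJ)/def2-SVP, in 24 pairs, the order holds at ωB97M-V/def2-TZVP in 21, turns in none and is too close to call in 3; the count takes in this pair too.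

If a further pair of this class is in question, the gap at ωB97M-V/def2-TZVP is usually found within 1.2 kcal/mol of the gap at B3LYP-D3(BJ)/def2-SVP; a barrier by itself moves by 9.7 kcal/mol in the median, at least twice as far as a gap (0.8 kcal/mol); these numbers leave aside how near either level comes to the truth.

Worked on this pair: a move of 0.9 kcal/mol, within the allowance of 1.2 kcal/mol; the order of the two holds, with the (methoxycarbonyl)methyl member the lower at B3LYP-D3(BJ)/def2-SVP as at ωB97M-V/def2-TZVP.

How often such an estimate holds was counted on some computed cases of the class; for further cases it may hold less often.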